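`C1CCN([C:3](=[CH2:5])/[CH:7]=[CH:2]\[CH3:8])C1`

H8-C5 forms and H8-C8 breaks: these are the two bonds to hydrogen that the step has to make and unmake. The starting molecule is `C1CCN([C:3](=[CH2:5])/[CH:7]=[CH:2]\[CH3:8])C1`, where H8 belongs to the methyl carbon C8 and C5 is the methylene end of the double bond at C3, the carbon that carries the pyrrolidine nitrogen.

What happens to the carbon chain between the two ends? Read from the drawings, C8-C2 rises to a double bond and C7-C3 rises to a double bond. C2-C7 drops to a single bond, and C3-C5 drops to a single bond. The product is `C1CCN(/[C:3]([CH3:5])=[CH:7]/[CH:2]=[CH2:8])C1`, with C5 now a methyl group and C8 a methylene end. The nitrogen ring is drawn the same on both sides.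

How high is the saddle point of this hydrogen shift, and from where is the height counted? A convention comes ahead of any number: energies are given in electronic energy at ωB97M-V/def2-TZVP//B3LYP-D3(BJ)/def2-SVP in the gas phase, unless something else is named, and a barrier is counted from the reactant at its lowest located minimum.

Under that convention the hydrogen shift has a 35.8 kcal/mol barrier in electronic energy above the reactant at its lowest located minimum at ωB97M-V/def2-TZVP//B3LYP-D3(BJ)/def2-SVP in the gas phase.

What do the other functionals give for the very same structures? Set side by side, with the saddle point and the minima on both sides kept as optimised at B3LYP-D3(BJ)/def2-SVP, the barrier in electronic energy above the reactant at its lowest located minimum in the gas phase comes to 31.0 kcal/mol at B3LYP-D3(BJ)/def2-SVP, 35.4 kcal/mol at M06-2X/def2-TZVP, 29.3 kcal/mol at PBE0-D3(BJ)/def2-SVP, 35.1 kcal/mol at ωB97X-D/def2-TZVP and 35.8 kcal/mol at ωB97M-V/def2-TZVP.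

How does each of them stand against the level that supplied the geometries? For the one with the same basis set, in electronic energy in the gas phase, the change from B3LYP-D3(BJ)/def2-SVP to PBE0-D3(BJ)/def2-SVP//B3LYP-D3(BJ)/def2-SVP lowers the barrier, counted from the reactant at its lowest located minimum, by 1.7 kcal/mol.

And the two remaining ones? Here, in electronic energy in the gas phase, the change from B3LYP-D3(BJ)/def2-SVP to M06-2X/def2-TZVP//B3LYP-D3(BJ)/def2-SVP raises the barrier, counted from the reactant at its lowest located minimum, by 4.4 kcal/mol.

For the other, in electronic energy in the gas phase, the change from B3LYP-D3(BJ)/def2-SVP to ωB97X-D/def2-TZVP//B3LYP-D3(BJ)/def2-SVP raises the barrier, counted from the reactant at its lowest located minimum, by 4.1 kcal/mol.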